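The forecaster could see the drawn structures, the list of bonds that change, and the method and medium named for the calculation; it could see no energy, no distance and no bond order. The reactant `[H]/[N:8]=[CH:5]/N(N)C(=O)N[CH:9]=O` is an open chain. At one terminus stands an imine, in which N8 is doubly bonded to C5 and carries a hydrogen. At the other terminus stands a formyl group, in which C9 carries an oxygen and H9. The product `NN1C(=O)N[C:9](=O)[NH:8][CH2:5]1` is a ring of six atoms. Set side by side, the two drawings differ in four places. N8-C9 forms and closes the ring. C9-H9 breaks. C5-H9 forms, so C5 carries two hydrogens in the product. C5-N8 drops to a single bond. The four reacting atoms H9, C9, N8 and C5 make up a ring of four atoms at the transition state.

The forecaster reasoned that the transfer of H9 would be the demanding part of the step. It pictured the hydrogen bridging two carbons that only N8 separates, with compressed angles expected at the new linkage. The forecaster argued that both carbons would have to change their hybridisation while the ring closes, and that this distortion should be costly. The forecaster judged that the neighbouring acyl groups could spread charge but would leave the geometric cost in place. In the forecaster's view the formyl hydrogen should be a poor hydride donor. From these arguments a high barrier was expected. The forecaster thought that addition of nitrogen to a carbonyl carbon should be the easier of the motions, so the new nitrogen-carbon contact was expected to be fairly short at the saddle point. The breaking bond to hydrogen was expected to be stretched but not lost. The forecaster assumed that the product would lie below the reactant, and it reasoned that the transition state would then be neither reactant-like nor product-like but central.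

The geometry comes next. At the saddle point the calculation gives 1.75 Å for C5-H9 and 1.51 Å for N8-C9 and 1.42 Å for C9-H9 at the transition state. How these distances translate into bonding needs a definition: the charges are IAO charges and the bond orders are of Wiberg's kind, in the IAO basis, at B3LYP-D3(BJ)/def2-SVP on the data set's geometries. For the ring-closing contact the calculation gives an N8-C9 bond order of 0.83 at the transition state, and for the bond between the formyl carbon and its hydrogen a C9-H9 bond order of 0.48. The new bond to hydrogen shows a C5-H9 bond order of 0.27, and the former imine bond shows a C5-N8 bond order of 1.14. Expressed as shares of the whole change, N8-C9 has made 67% of its change in bond order, and C9-H9 has made 46% of its change in bond order. For the third bond, C5-H9 has made 29% of its change in bond order. On the ring closure against each bond to hydrogen: N8-C9 is further along than C9-H9 at the transition state, and at the transition state, C5-H9 is less advanced than N8-C9. Over the whole set, the three forming and breaking bonds have made 47% of their change in bond order on average at the transition state. The migrating hydrogen bears a charge of -0.10 e on H9, and its neighbours bear a charge of 0.43 e on C9 and a charge of 0.16 e on C5.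

The energies need a convention: barriers are counted from the reactant as the data set optimised it on its own; unless something else is named they are given in electronic energy, in the gas phase, at B3LYP-D3/TZVP. The energies are the RGD1 data set's own, at B3LYP-D3/TZVP; the set assigned the saddle point to this reaction with a trained classifier and reports no path followed from it at a DFT level; bond orders and charges are ours, at B3LYP-D3(BJ)/def2-SVP on the data set's geometries. For the forward direction the calculation gives a barrier of 69.1 kcal/mol in electronic energy at B3LYP-D3/TZVP in the gas phase (above the reactant as the data set optimised it on its own). Between the two sides it gives a reaction energy in electronic energy at B3LYP-D3/TZVP in the gas phase (between the molecules of the two sides, each as the data set optimised it on its own) that comes to -16.9 kcal/mol. For the back reaction it gives a reverse barrier in electronic energy at B3LYP-D3/TZVP in the gas phase (above the product as the data set optimised it on its own) that comes to 86.1 kcal/mol.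

The verdicts follow item by item. On the ring-closing distance: the blind forecast of 1.60 Å for N8-C9 at the transition state was 0.09 Å too long, which counts as a hit. On the breaking bond to hydrogen: the forecast of 1.35 Å for C9-H9 was 0.07 Å too short, which counts as a hit. On the position of the saddle point: the blind forecast that the transition state would be central holds: this is a central transition state. On the height of the barrier: the blind forecast of 55.0 kcal/mol for the barrier in electronic energy at B3LYP-D3/TZVP in the gas phase (above the reactant as the data set optimised it on its own) was 14.1 kcal/mol too low.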